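What actually happens, bond by bond, when the azide chain on this pyridine ring meets the ring nitrogen, and how high is the barrier?

That is a good thing to ask, and we can take it patiently, starting at the reactant end of the path with the structures in front of us. The whole step, with labels on the reacting atoms, is `CC(C)c1cc[c:6]([N:8]=[N+:7]=[N-:5])[n:2]c1>>CC(C)c1cc[c:6]2[n:8][n:7][n:5][n:2]2c1`. The step drawn here, read from left to right, is an azide-tetrazole ring closure.

Look at the left-hand side and read it atom by atom. There is a six-membered ring with one nitrogen in it. That nitrogen is N2. Its neighbour in the ring, C6, carries a chain of three nitrogens. N8 is bonded to C6, N7 stands in the middle with a formal positive charge, and N5 stands at the open end with a formal negative charge. An isopropyl group sits on the ring carbon across from C6, and it takes part in none of the bonds that change.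

Now read the right-hand side the same way. The drawn product has a second ring, a five-membered one, fused to the six-membered ring. Its members are C6, N8, N7, N5 and N2. N5 is joined to N2 on the right, so a ring closes, and N2-N5 is the new bond. Nothing is drawn as broken.

The drawings alone leave part of the story out, and for that part we need a measure: bond orders are Wiberg bond orders in the IAO basis. By that measure further bonds change. Among them, the order of C6-N8 goes up along the step, and the order of N7-N5 goes down, though N7-N5 is still a double bond in the product's Kekulé form.

That leaves some open questions. Where on the path does the transition state lie? How high is the barrier? How many stages does the path have? And how do the two ends of the path compare in energy? One convention holds for everything that comes: barriers are counted from the minimum at the reactant end of the path; unless something else is named they are given in electronic energy, in the gas phase, at B3LYP-D3(BJ)/def2-SVP.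

The thing to watch is the new bond, so keep your eye on N5 and N2. Look at them on the climb, where at 26% of the stretch of the path in which the bonds change the electronic energy at B3LYP-D3(BJ)/def2-SVP in the gas phase is 18.8 kcal/mol above the minimum at the reactant end of the path, with N2-N5 at 2.21 Å (bond order 0.24).

Next, look for the saddle point itself. Where does it lie? The transition state lies at 47% of the stretch of the path in which the bonds change. Judged by how far the bond changes have come, the transition state is early. And how high does it stand? The calculation puts the climb at a barrier of 20.3 kcal/mol in electronic energy above the minimum at the reactant end of the path at B3LYP-D3(BJ)/def2-SVP in the gas phase, and beside it stands a barrier of 19.8 kcal/mol in electronic energy above the minimum at the reactant end of the path at ωB97M-V/def2-TZVP//B3LYP-D3(BJ)/def2-SVP in the gas phase. Now the question of stages. The path has a single stage.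

Let us go on past the saddle point and return to the same pair of atoms, N5 and N2. Here, at 75% of the stretch of the path in which the bonds change the electronic energy at B3LYP-D3(BJ)/def2-SVP in the gas phase is 15.6 kcal/mol above the minimum at the reactant end of the path, with N2-N5 at 1.68 Å (bond order 0.81). The point at 75% of that stretch is not the path's end: its energy stands 15.2 kcal/mol above the minimum at the product end of the path. The calculation gives a reaction energy of 0.4 kcal/mol in electronic energy between the minima at the two ends of the path at B3LYP-D3(BJ)/def2-SVP in the gas phase. B3LYP-D3(BJ)/def2-SVP puts this step's reaction energy too high: on the same geometries ωB97M-V/def2-TZVP gives -5.6 kcal/mol. In electronic energy the step is therefore downhill, not uphill.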